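In `CC(=O)c1ccc([C:4]2=[CH:1][C:9](=O)[C@H:3]2C)cc1>>CC(=O)c1ccc(/[C:4]([CH:1]=[C:9]=O)=[CH:3]/C)cc1`, C9-C3 is the one bond that has to break, and no two atoms that stand apart in the starting molecule have to be joined. The starting molecule is a ketone built on a four-membered ring, and that ring also holds one carbon-carbon double bond. C9 is the carbonyl carbon, flanked in the ring by C1 and C3. C1 bears one hydrogen and is double-bonded to C4. C4 carries a phenyl ring with an acetyl group at its para position. C3 is the saturated ring carbon: it bears a methyl group and a hydrogen, is joined to C4 and is a stereocentre as drawn. The break opens the ring, and the remaining bonds of the old ring change their drawn order. C1-C4 drops to a single bond, C9-C1 rises to a double bond, and C4-C3 rises to a double bond. The product is an open chain with two new features. C9 is now bonded to two atoms only, C1 and the oxygen, with a double bond to each, a cumulated unit. C3 is now an alkene carbon that bears the methyl group and the hydrogen, and the new double bond at it is drawn with a defined geometry. The numbers of 40 reactions of our own computing, each, as drawn, an electrocyclic ring opening of a cyclobutenone to a vinylketene, stand together on a card (a summary in numbers, counted over reactions of one class) of this reaction's class; they all start from a 4-methylcyclobutenone with a group at position 3; where a reaction has more than one path, the card counts the one that forms the new stereogenic double bond in the (E) form. The setting: electronic energy, ωB97M-V/def2-TZVP//B3LYP-D3(BJ)/def2-SVP, the gas phase; a barrier is measured from the minimum at the reactant end of the path. The card's median barrier is 31.4 kcal/mol, and eight of ten of its barriers lie between 28.8 kcal/mol and 32.1 kcal/mol. As an estimate for a member left out, the median of the others has a mean absolute error of 1.0 kcal/mol; for 78% of the members it lies within two kcal/mol. This reaction's own estimate, made without it, is 31.4 kcal/mol. For this reaction the calculation gives a barrier of 31.4 kcal/mol. Held against the range that eight in ten of the card's barriers fill, this barrier lies inside it. The estimate meets the calculated barrier to the tenth; the card's mean error is 1.0 kcal/mol. At the saddle point, C9-C3 spans 2.09 Å to 2.14 Å over the card's middle eight tenths, is estimated at 2.11 Å and calculated at 2.11 Å.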